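Take the two molecules as drawn, and look at what sits on the atoms that will react. In `COC(=O)[C:5](C#N)=[N+:2]=[N-:8]`, C5 carries an ester group and a cyano group, and the chain N2, N8 runs on from it. In `COC[CH:7]=[S:4]`, C7 carries one hydrogen and a methoxymethyl group, and it is doubly bonded to S4. The whole step is `COC(=O)[C:5](C#N)=[N+:2]=[N-:8].COC[CH:7]=[S:4]>>COC[C@@H:7]1[N:8]=[N:2][C@@:5](C#N)(C(=O)OC)[S:4]1`.

The step drawn here, read from left to right, is a 1,3-dipolar cycloaddition of a diazo compound to a thiocarbonyl group.

Which bonds must change? Two bonds form: C5-S4 and N8-C7. C5-N2 drops to a single bond, and S4-C7 drops to a single bond. In the product, C5, N2, N8, C7 and S4 make up a five-membered ring. At the saddle point, the reacting atoms form a ring of five atoms.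

The saddle point and the minima on both sides were optimised at B3LYP-D3(BJ)/def2-SVP, and every other level you will meet today is a single point on those geometries. You have three questions to keep in mind. How high is the barrier? What is the reaction energy? And how far do these numbers differ from level to level?

The level is B3LYP-D3(BJ)/def2-SVP in the gas phase, the energies are given in electronic energy and a barrier is counted from the separated molecules, unless something else is named. Start with the level that supplied the geometries. The calculation gives a barrier of 7.9 kcal/mol at B3LYP-D3(BJ)/def2-SVP in the gas phase, in electronic energy, above the separated molecules. For the whole step, you can write down a reaction energy of -20.5 kcal/mol at B3LYP-D3(BJ)/def2-SVP in the gas phase, in electronic energy, between the separate, relaxed molecules of the two sides.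

Now change the basis set alone. What do you get with B3LYP-D3(BJ)/6-31G(d)? The step has a barrier of 7.9 kcal/mol at B3LYP-D3(BJ)/6-31G(d)//B3LYP-D3(BJ)/def2-SVP in the gas phase, in electronic energy, above the separated molecules. Beside it stands a reaction energy of -22.2 kcal/mol at B3LYP-D3(BJ)/6-31G(d)//B3LYP-D3(BJ)/def2-SVP in the gas phase, in electronic energy, between the separate, relaxed molecules of the two sides. Against the reference, from B3LYP-D3(BJ)/def2-SVP to B3LYP-D3(BJ)/6-31G(d)//B3LYP-D3(BJ)/def2-SVP the barrier, counted from the separated molecules, moves by 0.0 kcal/mol: the two values count as about the same; both barriers are in electronic energy in the gas phase.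

And with a further basis set, B3LYP-D3(BJ)/def2-TZVP? Here you find a barrier of 11.4 kcal/mol at B3LYP-D3(BJ)/def2-TZVP//B3LYP-D3(BJ)/def2-SVP in the gas phase, in electronic energy, above the separated molecules, along with a reaction energy of -16.5 kcal/mol at B3LYP-D3(BJ)/def2-TZVP//B3LYP-D3(BJ)/def2-SVP in the gas phase, in electronic energy, between the separate, relaxed molecules of the two sides. With B3LYP-D3(BJ)/def2-SVP as the reference, B3LYP-D3(BJ)/def2-TZVP//B3LYP-D3(BJ)/def2-SVP gives a barrier, counted from the separated molecules, that is 3.5 kcal/mol higher, in electronic energy in the gas phase.

Turn now to B3LYP/6-31G(d). What does the step look like there? It has a barrier of 16.0 kcal/mol at B3LYP/6-31G(d)//B3LYP-D3(BJ)/def2-SVP in the gas phase, in electronic energy, above the separated molecules, along with a reaction energy of -14.2 kcal/mol at B3LYP/6-31G(d)//B3LYP-D3(BJ)/def2-SVP in the gas phase, in electronic energy, between the separate, relaxed molecules of the two sides. With B3LYP-D3(BJ)/def2-SVP as the reference, B3LYP/6-31G(d)//B3LYP-D3(BJ)/def2-SVP gives a barrier, counted from the separated molecules, that is 8.1 kcal/mol higher, in electronic energy in the gas phase.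

The remaining two levels share another name, so take them one basis set after the other. Begin with ωB97X-D/def2-SVP. You get a barrier of 13.1 kcal/mol at ωB97X-D/def2-SVP//B3LYP-D3(BJ)/def2-SVP in the gas phase, in electronic energy, above the separated molecules, along with a reaction energy of -23.7 kcal/mol at ωB97X-D/def2-SVP//B3LYP-D3(BJ)/def2-SVP in the gas phase, in electronic energy, between the separate, relaxed molecules of the two sides. With B3LYP-D3(BJ)/def2-SVP as the reference, ωB97X-D/def2-SVP//B3LYP-D3(BJ)/def2-SVP gives a barrier, counted from the separated molecules, that is 5.2 kcal/mol higher, in electronic energy in the gas phase.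

What remains is ωB97X-D/6-311+G(d,p). Your step now has a barrier of 14.9 kcal/mol at ωB97X-D/6-311+G(d,p)//B3LYP-D3(BJ)/def2-SVP in the gas phase, in electronic energy, above the separated molecules, along with a reaction energy of -22.3 kcal/mol at ωB97X-D/6-311+G(d,p)//B3LYP-D3(BJ)/def2-SVP in the gas phase, in electronic energy, between the separate, relaxed molecules of the two sides. With B3LYP-D3(BJ)/def2-SVP as the reference, ωB97X-D/6-311+G(d,p)//B3LYP-D3(BJ)/def2-SVP gives a barrier, counted from the separated molecules, that is 7.0 kcal/mol higher, in electronic energy in the gas phase.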